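How high is the barrier when these two ketenes combine, and what exactly does that number mean?

Let us begin with what the drawing shows: `CC(Cl)=[C:5]=[O:6].C[C:9](F)=[C:8]=O>>C/C(Cl)=[C:5]1/[O:6][C:8](=O)[C@:9]1(C)F`. C5 carries O6 and has a double bond to a carbon bearing chlorine and a methyl group. C9 carries fluorine and a methyl group, and it has a double bond to C8, which carries its own oxygen. Two new bonds form, C9-C5 and C8-O6. C9-C8 drops to a single bond, and C5-O6 drops to a single bond. The product has a four-membered ring with an exocyclic double bond.

The step drawn here, read from left to right, is a [2+2] cycloaddition of two ketenes to a 4-alkylidene beta-lactone (the diketene type).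

From the structures one would expect C9 to act as the nucleophilic end and C5 as the electrophilic end. The forecaster thought the chlorine would make C5 more electrophilic, and it reasoned that this would help. The forecaster reasoned that fluorine and methyl would make C9 less nucleophilic. It thought the methyl groups on both partners would stand in the way at C9. The forecaster concluded that the barrier should come from this tug between the substituents. It reasoned that trading two cumulated pi bonds for two sigma bonds, while keeping one carbonyl, should be a net gain, and that the four-membered ring and the exocyclic double bond should temper that gain.

Now to your second question. One saddle point can be quoted as several numbers, all correct, and each belongs to a stated kind of energy, zero, level and medium. For this step, barriers are counted from the separated molecules; unless something else is named they are given in electronic energy, in the gas phase, at ωB97M-V/def2-TZVP//B3LYP-D3(BJ)/def2-SVP. On that footing the calculation gives a 12.8 kcal/mol barrier in electronic energy above the separated molecules at ωB97M-V/def2-TZVP//B3LYP-D3(BJ)/def2-SVP in the gas phase. The blind forecast of 27.0 kcal/mol for the barrier in electronic energy above the separated molecules at ωB97M-V/def2-TZVP//B3LYP-D3(BJ)/def2-SVP in the gas phase lies 14.2 kcal/mol over the calculated value.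

Next, keep the optimised structures and change only the method that evaluates their energy. With the saddle point and the minima on both sides kept as optimised at B3LYP-D3(BJ)/def2-SVP, the barrier in electronic energy above the separated molecules in the gas phase comes to 9.9 kcal/mol at B3LYP-D3(BJ)/def2-SVP, 10.3 kcal/mol at PBE0-D3(BJ)/def2-TZVP, 14.4 kcal/mol at ωB97X-D/6-311+G(d,p) and 12.8 kcal/mol at ωB97M-V/def2-TZVP. As a shift, going from B3LYP-D3(BJ)/def2-SVP to PBE0-D3(BJ)/def2-TZVP//B3LYP-D3(BJ)/def2-SVP, in electronic energy in the gas phase, moves the barrier, counted from the separated molecules, by 0.4 kcal/mol, which counts as about the same. In the same way, going from B3LYP-D3(BJ)/def2-SVP to ωB97X-D/6-311+G(d,p)//B3LYP-D3(BJ)/def2-SVP, in electronic energy in the gas phase, raises the barrier, counted from the separated molecules, by 4.5 kcal/mol.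

The last thing varied is the surroundings of the molecules. Toluene comes first: going from the gas phase to a conductor-like polarizable continuum model of toluene at B3LYP-D3(BJ)/def2-SVP, in electronic energy, lowers the barrier, counted from the separated molecules, by 1.1 kcal/mol, and going from the gas phase to the SMD (solvation model based on density) continuum model of toluene at B3LYP-D3(BJ)/def2-SVP, in electronic energy, moves the barrier, counted from the separated molecules, by 0.8 kcal/mol, which counts as about the same. Acetonitrile is next: going from the gas phase to a conductor-like polarizable continuum model of acetonitrile at B3LYP-D3(BJ)/def2-SVP, in electronic energy, lowers the barrier, counted from the separated molecules, by 2.3 kcal/mol, and going from the gas phase to the SMD (solvation model based on density) continuum model of acetonitrile at B3LYP-D3(BJ)/def2-SVP, in electronic energy, lowers the barrier, counted from the separated molecules, by 2.5 kcal/mol.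

That leaves the question of where the step leads. The calculation places it at a -45.3 kcal/mol reaction energy in electronic energy between the minima at the two ends of the path at ωB97M-V/def2-TZVP//B3LYP-D3(BJ)/def2-SVP in the gas phase. Beside that figure stands a -41.2 kcal/mol reaction energy in electronic energy between the minima at the two ends of the path at B3LYP-D3(BJ)/def2-SVP in the gas phase. The remaining entry is a -48.5 kcal/mol reaction energy in electronic energy between the separate, relaxed molecules of the two sides at ωB97M-V/def2-TZVP//B3LYP-D3(BJ)/def2-SVP in the gas phase. The blind forecast of -18.0 kcal/mol for the reaction energy in electronic energy between the separate, relaxed molecules of the two sides at ωB97M-V/def2-TZVP//B3LYP-D3(BJ)/def2-SVP in the gas phase lies 30.5 kcal/mol over the calculated value.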